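In `CC(=O)Nc1ccc2nc(NCC[N:8](C)C)ccc2c1.[CH3:1][Br:6]>>CC(=O)Nc1ccc2nc(NCC[N+:8](C)(C)[CH3:1])ccc2c1.[Br-:6]`, the nitrogen N8 carries two methyl groups and a two-carbon chain, and it is neutral on the left. Two methylene groups and a secondary amine nitrogen lie between N8 and the bicyclic ring system, which bears an acetamide group on its other ring. The carbon C1 carries three hydrogens and Br6, and nothing else. In the product, N8 bears four carbon substituents and a formal positive charge, and Br6 stands alone as bromide with a formal negative charge. Across the drawing, N8-C1 forms and C1-Br6 breaks.

The step drawn here, read from left to right, is a displacement of halide from an alkyl halide by a tertiary amine.

How high is the saddle point between these two sides? And how far does the figure quoted for it depend on the kind of energy chosen?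

As the convention for what comes, unless the sentence names something else, read every energy as electronic energy from OrbMol v2 in the gas phase and every barrier as measured from the separated molecules. The neural network potential OrbMol v2 was trained to reproduce ωB97M-V/def2-TZVPD; only one starting conformer was followed. The bare electronic energy is the natural place to begin, and the calculation assigns the step a barrier of 17.2 kcal/mol in electronic energy.

The next kind of energy available for this saddle point is free energy, and that brings in the vibrations, including the soft ones. In the treatment of low modes after Grimme, the entropy of each vibration is placed between that of a harmonic oscillator and that of a free rotor, the softer vibrations lying closer to the rotor, while zero-point energy and enthalpy stay harmonic. On this footing the same saddle point stands at a barrier of 31.3 kcal/mol in free energy (low modes after Grimme, 1 atm). Set against the opening figure, free energy (low modes after Grimme, 1 atm) in place of electronic energy raises the barrier by 14.1 kcal/mol.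

One further choice remains open, the standard state. With the other standard state, the step has a barrier of 29.4 kcal/mol in free energy (low modes after Grimme, 1 M). Against the same electronic figure, free energy (low modes after Grimme, 1 M) in place of electronic energy raises the barrier by 12.2 kcal/mol.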